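A: In `COC[C@:2]1(C)[CH:6]=[CH:3][CH2:5][S:9]1(=O)=O>>COC/[C:2](C)=[CH:6]/[CH:3]=[CH2:5].O=[S:9]=O`, C2-S9 and C5-S9 have to break, and no pair of atoms that starts unbonded ends up bonded.

B: So nothing is made at all?

A: Nothing new in the connectivity, but the double bonds shift their place. C2-C6 rises to a double bond. C3-C5 rises to a double bond. C6-C3 drops to a single bond.

B: Walk me round the ring.

A: The reactant is a five-membered ring of S9, C2, C6, C3 and C5. S9 carries two oxygens, each doubly bonded, so the sulfonyl group is itself a ring member. C2 is quaternary: it bears a methyl group, a methoxymethyl group, C6 and S9. C5 is a methylene between C3 and S9. C6 and C3 share the one double bond of the ring.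

B: Does any hydrogen move?

A: No. C6 and C3 keep one hydrogen each, and C5 keeps two.

B: And the groups on C2?

A: They stay there. None of the changing bonds touches the methyl group, the methoxymethyl group or the ether oxygen. C2 is a stereocentre in the ring, and in the diene it is a doubly bonded carbon with no stereocentre.

B: What comes apart, then?

A: S9 departs with its two oxygens as sulfur dioxide, `O=S=O`. The four carbons remain as the diene `[CH2:5]=[CH:3]/[CH:6]=[C:2](\C)COC`, with the chain running C2, C6, C3, C5 exactly as in the ring, and C5 is now a methylene end. One molecule gives two.

B: How high is the step?

A: Energies are electronic, at B3LYP-D3(BJ)/def2-SVP; the barrier is counted from the minimum at the reactant end of the path; each number in a solvent rests on single points at the gas-phase geometries and is set against the gas phase; 0.5 kcal/mol or less counts as about the same. For this loss of S9 from the ring, the calculation finds a barrier of 22.6 kcal/mol in the gas phase.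

B: With the conductor-like model, acetonitrile raises the barrier by 0.5 kcal/mol; toluene raises it by 0.3 kcal/mol: both count as about the same as in the gas phase.

A: With SMD, acetonitrile raises the barrier by 0.3 kcal/mol; toluene leaves it unchanged to the tenth of a kcal/mol: both count as about the same as in the gas phase.

B: Which of the two continuum models is used, the conductor-like one or SMD, moves the barrier by no more than 0.5 kcal/mol for either solvent.

A: By charge is meant the IAO charge. The labelled atoms are C2, C6, C3, C5 and S9 as drawn: C2-S9 and C5-S9 break, C2-C6 rises to a double bond, C3-C5 rises to a double bond, and C6-C3 drops to a single bond. The labelled atoms bear 0.62 e less charge, whatever its sign, at the transition state than at the reactant end of the path. Of every 100 steps computed alike whose labelled atoms bear over 0.10 e less charge, signs aside, at the transition state, acetonitrile in the conductor-like model lowers the barrier in 31, leaves it about the same in 37 and raises it in 32: this step is one of the 37 with about the same barrier; in SMD acetonitrile leaves this step's barrier about the same. B3LYP-D3(BJ)/def2-SVP puts this step's gas-phase barrier too low: on the same geometries ωB97M-V/def2-TZVP gives 36.0 kcal/mol.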